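On seeing `CC[CH:3](CC)[CH2:9][N+:6](C)(C)[O-:5]>>CC[C:3](CC)=[CH2:9].C[N:6](C)[OH:5]`, the forecaster thought of one single event with no intermediate between the two sides. The forecaster pictured O5 taking H3 from C3 in the same motion that would cleave C9-N6.

As drawn, from left to right, this step is a Cope elimination.

The drawn structures fix what has to change. On the left, C3 carries two ethyl groups and H3, and it is bonded to the methylene carbon C9. C9 is bonded to N6, which bears a formal positive charge, two methyl groups and O5, an oxygen with a formal negative charge. On the right stand two molecules: an alkene, in which C3 keeps both ethyl groups and is joined to C9 by a double bond, and a neutral nitrogen compound, in which N6 keeps its methyl groups and O5 now carries the former H3. So H3-O5 forms, H3-C3 breaks, C9-N6 breaks and C3-C9 rises to a double bond.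

The forecaster reasoned that the two ethyl groups on C3 would make H3 somewhat easier to remove than a hydrogen on a primary carbon. It reasoned that they would also stabilise the incipient double bond, and that both effects should pull the barrier down a little. It argued that the ethyl groups and the methyl groups on N6 would work the other way, since bringing the reacting atoms into alignment should cost energy. It judged that the strongly basic oxygen would keep the transfer of H3 easy. The forecaster concluded that these effects would balance out into one firm value for the barrier.

On the geometry, the forecaster reasoned that the basic oxygen would engage H3 early, and that cleavage of C9-N6 would lag. It expected H3-O5 to be fairly short at the transition state and C9-N6 to be stretched moderately. The forecaster concluded that the overall progress would be intermediate and the transition state central.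

The calculation can now be taken item by item. Unless something else is named, an energy here is a free energy (harmonic, 1 M) at ωB97M-V/def2-TZVP on geometries from B3LYP-D3(BJ)/def2-SVP in the gas phase and a barrier is counted from the reactant at its lowest located minimum.

How high is the climb from `CCC(CC)C[N+](C)(C)[O-]` to the saddle point? The calculation gives a barrier of 22.7 kcal/mol at ωB97M-V/def2-TZVP//B3LYP-D3(BJ)/def2-SVP in the gas phase, in free energy (harmonic, 1 M), above the reactant at its lowest located minimum. The blind forecast of 29.0 kcal/mol for the barrier in free energy (harmonic, 1 M) above the reactant at its lowest located minimum at ωB97M-V/def2-TZVP//B3LYP-D3(BJ)/def2-SVP in the gas phase lies 6.3 kcal/mol over the calculated value.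

For the step as a whole, with `C=C(CC)CC` and `CN(C)O` on the right, the energy balance comes to a -11.9 kcal/mol reaction energy at ωB97M-V/def2-TZVP//B3LYP-D3(BJ)/def2-SVP in the gas phase, in free energy (harmonic, 1 M), between the separate, relaxed molecules of the two sides.

The geometry is the next question, and the bond that forms is the place to begin. The optimised structures carry H3-O5 measuring 0.97 Å at the product end of the path and H3-O5 measuring 1.28 Å at the transition state. The forecast of 1.28 Å for H3-O5 is exactly the calculated value and counts as a hit.

The bond that breaks at C3 is next in line, with H3-C3 measuring 1.10 Å at the reactant end of the path and H3-C3 measuring 1.33 Å at the transition state. The carbon-nitrogen bond remains, and here the structures have C9-N6 measuring 1.52 Å at the reactant end of the path and C9-N6 measuring 2.08 Å at the transition state. The forecast of 2.05 Å for C9-N6 is 0.03 Å shorter than the calculated value and counts as a hit.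

Bond orders and charges add a second measure of the same structures. Charges are IAO charges and bond orders are Wiberg bond orders in the IAO basis, at B3LYP-D3(BJ)/def2-SVP. In these terms the saddle point has an H3-O5 bond order of 0.41 at the transition state and an H3-C3 bond order of 0.46. Of the two bonds that break, the bond order of H3-C3 at the transition state, 0.46, is larger than that of C9-N6, 0.40. Between the two carbons of the new double bond, the structure has a C3-C9 bond order of 1.34 at the transition state.

Charges are best read in pairs, one atom at a time. The oxygen pairs O5 with a charge of -0.72 e at the reactant end of the path with O5 with a charge of -0.49 e at the transition state. For the nitrogen the pair is N6 with a charge of 0.29 e at the reactant end of the path and N6 with a charge of 0.12 e at the transition state. The hydrogen in transit has H3 with a charge of 0.13 e at the reactant end of the path and then H3 with a charge of 0.23 e at the transition state. At the carbon that held this hydrogen the pair is C3 with a charge of -0.09 e at the reactant end of the path and C3 with a charge of -0.14 e at the transition state. The methylene carbon has C9 with a charge of -0.14 e at the reactant end of the path and C9 with a charge of -0.21 e at the transition state.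

How far has each bond come at the saddle point? H3-O5 has covered 49% of the way to its product bond order, and H3-C3 has covered 51% of the way to its product bond order. At the transition state, H3-C3 and H3-O5 are about equally far along. On the nitrogen side, C9-N6 has covered 56% of the way to its product bond order at the transition state. By this measure C9-N6 is ahead of H3-O5, so the forecast that its cleavage would lag does not hold. The three forming and breaking bonds have made 52% of their change in bond order on average, with a synchronicity of 0.96 at the transition state. The blind forecast that the transition state would be central holds: the transition state is central.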